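`C[SiH2:5][CH2:7][C@H:6](c1ccc(Cl)cc1)[F:8]`

What sits at the reacting atoms? Si5 carries a methyl group and two hydrogens, and it is bonded to the methylene carbon C7. C7 is bonded to C6, which bears F8, one hydrogen and a para-chlorophenyl ring. The reaction as drawn is `C[SiH2:5][CH2:7][C@H:6](c1ccc(Cl)cc1)[F:8]>>C[SiH2:5][F:8].Clc1ccc([CH:6]=[CH2:7])cc1`.

Which bonds change? Si5-F8 forms. Si5-C7 breaks, and C6-F8 breaks. C7-C6 rises to a double bond in `C=Cc1ccc(Cl)cc1`. As drawn, from left to right, this step is a four-centre beta-elimination of a 2-substituted ethylsilane.

Which way should the energy go? The forecaster reasoned that two bonds are lost and that the new silicon-fluorine bond is among the strongest single bonds. It expected that bond and a carbon-carbon double bond conjugated with the ring to outweigh the lost carbon-fluorine bond. The reaction should then run clearly downhill.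

What should the climb cost? The forecaster reasoned that the price of the four-centre geometry and of charge separation would govern the barrier. Fluorine would leave with its electrons, and C6 would take on positive character stabilised by the ring. The silicon-carbon bond on C7 should donate into that cation, and silicon should accept the incoming fluorine. That should soften the geometry. The forecaster judged the breaking carbon-fluorine bond to be costly all the same. The para chlorine was thought to weaken the benzylic help slightly.

How high is the saddle point? Here the level is ωB97M-V/def2-TZVP//B3LYP-D3(BJ)/def2-SVP in the gas phase, energies are told in electronic energy and a barrier is measured from the reactant at its lowest located minimum, save where something else is named. The step faces a 30.4 kcal/mol barrier in electronic energy above the reactant at its lowest located minimum at ωB97M-V/def2-TZVP//B3LYP-D3(BJ)/def2-SVP in the gas phase. The blind forecast of 35.0 kcal/mol for the barrier in electronic energy above the reactant at its lowest located minimum at ωB97M-V/def2-TZVP//B3LYP-D3(BJ)/def2-SVP in the gas phase was 4.6 kcal/mol too high.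

What happens to that figure in other kinds of energy? The zero-point term comes first, with a 28.9 kcal/mol barrier in electronic energy with zero-point energy above the reactant at its lowest located minimum at ωB97M-V/def2-TZVP//B3LYP-D3(BJ)/def2-SVP in the gas phase. The enthalpy of activation is the heat content of the saddle point minus that of the reactant, with zero-point and thermal motion included. For this quantity the calculation has a 28.9 kcal/mol barrier in enthalpy above the reactant at its lowest located minimum at ωB97M-V/def2-TZVP//B3LYP-D3(BJ)/def2-SVP in the gas phase. Turning to free energy, the step shows a 29.1 kcal/mol barrier in free energy (harmonic, 1 atm) above the reactant at its lowest located minimum at ωB97M-V/def2-TZVP//B3LYP-D3(BJ)/def2-SVP in the gas phase. The treatment of the low modes brings a 29.1 kcal/mol barrier in free energy (low modes after Grimme, 1 atm) above the reactant at its lowest located minimum at ωB97M-V/def2-TZVP//B3LYP-D3(BJ)/def2-SVP in the gas phase. Changing the standard state yields a 29.1 kcal/mol barrier in free energy (harmonic, 1 M) above the reactant at its lowest located minimum at ωB97M-V/def2-TZVP//B3LYP-D3(BJ)/def2-SVP in the gas phase and a 29.1 kcal/mol barrier in free energy (low modes after Grimme, 1 M) above the reactant at its lowest located minimum at ωB97M-V/def2-TZVP//B3LYP-D3(BJ)/def2-SVP in the gas phase.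

From where is the climb counted? Every barrier so far shares its zero. The minimum at the reactant end of the path is a starting point of its own, and from it comes a 29.9 kcal/mol barrier in electronic energy above the minimum at the reactant end of the path at ωB97M-V/def2-TZVP//B3LYP-D3(BJ)/def2-SVP in the gas phase.

Where does the step lead? The step shows a reaction energy of -20.9 kcal/mol in electronic energy between the minima at the two ends of the path at ωB97M-V/def2-TZVP//B3LYP-D3(BJ)/def2-SVP in the gas phase. The calculation also has a reaction energy of -18.5 kcal/mol in electronic energy between the minima at the two ends of the path at B3LYP-D3(BJ)/def2-SVP in the gas phase. The same step carries a reaction energy of -16.2 kcal/mol in electronic energy between the separate, relaxed molecules of the two sides at ωB97M-V/def2-TZVP//B3LYP-D3(BJ)/def2-SVP in the gas phase. The blind forecast of -15.0 kcal/mol for the reaction energy in electronic energy between the separate, relaxed molecules of the two sides at ωB97M-V/def2-TZVP//B3LYP-D3(BJ)/def2-SVP in the gas phase was 1.2 kcal/mol too high, which counts as a hit.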